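At the reactant end of the path stand two partners, the azimine `CC(=O)[N-:6]/[N+:7](C)=[N:2]/C` and the alkene `C[C:8]([N+](=O)[O-])=[CH2:3]`. In the azimine a chain of three nitrogens runs from N6, which carries the acetyl group and the formal negative charge, through N7, which carries a methyl group and the formal positive charge, to N2, which carries the other methyl group and is double-bonded to N7. In the alkene the methylene carbon C3 is double-bonded to C8, and C8 bears a methyl group and the nitro group. The drawing leads to `CC(=O)[N:6]1[N:7](C)[N:2](C)[CH2:3][C@@:8]1(C)[N+](=O)[O-]`, a five-membered ring of three nitrogens and two carbons. The step drawn here, read from left to right, is a 1,3-dipolar cycloaddition of an azimine to an alkene. Two bonds form, N2-C3 and N6-C8. N2-N7 drops to a single bond, and C3-C8 drops to a single bond as well. In the ring, N7 stands between N2 and N6, and C3 stands between N2 and C8. C8 carries N6, C3, the methyl group and the nitro group. N6 and N7 carry no formal charge in the drawn ring.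

What follows is electronic energy at B3LYP-D3(BJ)/def2-SVP in the gas phase wherever nothing else is named, with each barrier counted from the complex of the two partners. Throughout, the bond orders are of Wiberg's kind, in the IAO basis. The pairs of atoms to watch are N2 with C3 and N6 with C8. In the calculation, at 24% of the stretch of the path in which the bonds change the electronic energy at B3LYP-D3(BJ)/def2-SVP in the gas phase is 7.3 kcal/mol above the complex of the two partners, with N2-C3 at 2.11 Å (bond order 0.28), N6-C8 at 2.54 Å (0.10).

Where does the transition state lie? The transition state lies at 36% of the stretch of the path in which the bonds change. How far have the bond changes come there? Judged by how far the bond changes have come at the transition state, 33% on average (under 40% early, over 60% late), the transition state is early; the per cent of the stretch says where it lies on the way, which is another measure. How high is that saddle point? It stands at a 9.5 kcal/mol barrier in electronic energy above the complex of the two partners at B3LYP-D3(BJ)/def2-SVP in the gas phase. Beside it stands a 15.9 kcal/mol barrier in electronic energy above the complex of the two partners at ωB97M-V/def2-TZVP//B3LYP-D3(BJ)/def2-SVP in the gas phase.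

Which of the two new bonds has come further at the saddle point? At the transition state, N2-C3 is further along than N6-C8. And do the two new bonds change together or one after the other? Along the path N6-C8 lags behind N2-C3. In numbers, N2-C3 reaches half of its change at 35% of the stretch of the path in which the bonds change, and N6-C8 reaches half of its change at 76% of that stretch. The path runs in two stages through a single transition state, with no minimum between them.

The bonds to read once more are N2-C3 and N6-C8. Then, at 98% of the stretch of the path in which the bonds change the electronic energy at B3LYP-D3(BJ)/def2-SVP in the gas phase is 11.0 kcal/mol below the complex of the two partners, with N2-C3 at 1.47 Å (bond order 0.98), N6-C8 at 1.58 Å (0.89). The point at 98% of that stretch is not the path's end: its energy stands 13.4 kcal/mol above the minimum at the product end of the path. The calculation gives a reaction energy of -24.4 kcal/mol in electronic energy between the minima at the two ends of the path at B3LYP-D3(BJ)/def2-SVP in the gas phase.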